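Start with what you can read off the structures as drawn, and keep your eye on the groups at the labelled atoms: `C/[N+:2]([CH2-:7])=[CH:8]/C#N.CN(C)[CH:3]=[CH2:4]>>CN(C)[C@@H:3]1[CH2:7][N:2](C)[C@H:8](C#N)[CH2:4]1`. As drawn, from left to right, this step is a 1,3-dipolar cycloaddition of an azomethine ylide to an alkene. What sits on the ylide? N2 carries a methyl group and a formal positive charge. C7 is a methylene end with a formal negative charge and a single bond to N2. C8 is joined to N2 by a double bond, and it bears one hydrogen and a cyano group. And the alkene? C3 bears one hydrogen and a dimethylamino group, whose nitrogen is attached directly to the double bond. C4, at the other end, is a methylene end with two hydrogens. So the chain of C7, N2 and C8 has a cyano group at one end and hydrogens alone at the other.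

Which bonds change? Two bonds form, each between an end of the ylide and an end of the alkene. C8-C4 forms, joining the carbon with the cyano group to the methylene end of the alkene. C7-C3 forms, joining the methylene end of the ylide to the carbon with the dimethylamino group. C4-C3 drops to a single bond. What do you get? A neutral five-membered ring of C3, C7, N2, C8 and C4, with no formal charges. N2 now has three single bonds, one of them to its methyl group. C3 and C8 are stereocentres, each bearing one hydrogen and its substituent, and C4 stands between them.

Electronic energies in the gas phase, barriers from the separated molecules; both levels on geometries from B3LYP-D3(BJ)/def2-SVP. 4.5 kcal/mol at B3LYP-D3(BJ)/def2-SVP, 8.3 kcal/mol at ωB97M-V/def2-TZVP: this step's barrier moves by +3.8 kcal/mol between the two. For that change the class's median is +3.5 kcal/mol over 61 steps computed alike; eight of ten lie between +2.9 kcal/mol and +4.7 kcal/mol; this step lies inside that span. What to allow for on a next step of this class computed alike: 1.2 kcal/mol around the barrier at B3LYP-D3(BJ)/def2-SVP with the class's median added, as in eight of ten or more of these steps. For this step the sum is 8.0 kcal/mol and the barrier at ωB97M-V/def2-TZVP 8.3 kcal/mol: 0.3 kcal/mol apart, within the allowance.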